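In `COC(=O)[C:7](C(C)=O)=[N+:1]=[N-:3].C[C:2]#[C:5]c1ncco1>>COC(=O)[C@:7]1(C(C)=O)[N:1]=[N:3][C:5](c2ncco2)=[C:2]1C`, the diazo carbon C7 bears a methyl ester group and an acetyl group, and the diazo unit runs from C7 through N1 to the terminal N3. The alkyne is unsymmetrical: C2 carries a methyl group, and C5 carries an oxazole ring, joined through the ring carbon that stands between oxygen and nitrogen. As drawn, from left to right, this step is a 1,3-dipolar cycloaddition of a diazo compound to an alkyne. As drawn, two bonds form, C7-C2 and N3-C5, and the new ring of the product holds five atoms: C7, N1, N3, C5 and C2. C7-N1 is double in the diazo compound and single in the product; C2-C5 is triple in the alkyne and double in the product. Both carbonyl groups stay on C7, and the methyl group and the oxazole ring stay on the new carbon-carbon double bond.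

At the saddle point, these five reacting atoms form a ring. That saddle point and the minima on both sides were optimised at B3LYP-D3(BJ)/def2-SVP in gas phase, and every other level here is a single point on those structures. How high is the barrier at each level? How far does the number differ from one level to another, and what becomes of the reaction energy? Throughout, energies are given in electronic energy at B3LYP-D3(BJ)/def2-SVP in the gas phase and a barrier is counted from the complex of the two partners, unless something else is named.

Consider the shifts ahead of the barriers themselves, starting with the level that changes the basis set alone. In electronic energy in the gas phase, the change from B3LYP-D3(BJ)/def2-SVP to B3LYP-D3(BJ)/def2-TZVP//B3LYP-D3(BJ)/def2-SVP moves the barrier, counted from the complex of the two partners, by 0.1 kcal/mol: the two values count as about the same.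

Two levels with another functional and another basis set come next. In electronic energy in the gas phase, the change from B3LYP-D3(BJ)/def2-SVP to M06-2X/6-31G(d)//B3LYP-D3(BJ)/def2-SVP moves the barrier, counted from the complex of the two partners, by 1.0 kcal/mol: the two values count as about the same. In electronic energy in the gas phase, the change from B3LYP-D3(BJ)/def2-SVP to PBE0-D3(BJ)/def2-TZVP//B3LYP-D3(BJ)/def2-SVP lowers the barrier, counted from the complex of the two partners, by 2.0 kcal/mol.

The remaining two levels share one functional and differ in basis set. In electronic energy in the gas phase, the change from B3LYP-D3(BJ)/def2-SVP to ωB97X-D/6-311+G(d,p)//B3LYP-D3(BJ)/def2-SVP raises the barrier, counted from the complex of the two partners, by 2.2 kcal/mol. In electronic energy in the gas phase, the change from B3LYP-D3(BJ)/def2-SVP to ωB97X-D/def2-TZVP//B3LYP-D3(BJ)/def2-SVP raises the barrier, counted from the complex of the two partners, by 2.9 kcal/mol.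

Now for the heights themselves: keeping the structures of the saddle point and of the minima on both sides as B3LYP-D3(BJ)/def2-SVP gave them, the barrier in electronic energy above the complex of the two partners in the gas phase is 28.4 kcal/mol at B3LYP-D3(BJ)/def2-SVP, 28.5 kcal/mol at B3LYP-D3(BJ)/def2-TZVP, 29.4 kcal/mol at M06-2X/6-31G(d), 26.4 kcal/mol at PBE0-D3(BJ)/def2-TZVP, 30.6 kcal/mol at ωB97X-D/6-311+G(d,p) and 31.3 kcal/mol at ωB97X-D/def2-TZVP.

The far end of the path remains, where the ring of the product stands closed. The opening pair of values is a -31.2 kcal/mol reaction energy at B3LYP-D3(BJ)/def2-SVP in the gas phase, in electronic energy, between the minima at the two ends of the path and a -27.9 kcal/mol reaction energy at B3LYP-D3(BJ)/def2-TZVP//B3LYP-D3(BJ)/def2-SVP in the gas phase, in electronic energy, between the minima at the two ends of the path. Next stand a -37.3 kcal/mol reaction energy at M06-2X/6-31G(d)//B3LYP-D3(BJ)/def2-SVP in the gas phase, in electronic energy, between the minima at the two ends of the path and a -38.9 kcal/mol reaction energy at PBE0-D3(BJ)/def2-TZVP//B3LYP-D3(BJ)/def2-SVP in the gas phase, in electronic energy, between the minima at the two ends of the path. The closing pair is a -37.1 kcal/mol reaction energy at ωB97X-D/6-311+G(d,p)//B3LYP-D3(BJ)/def2-SVP in the gas phase, in electronic energy, between the minima at the two ends of the path and a -35.9 kcal/mol reaction energy at ωB97X-D/def2-TZVP//B3LYP-D3(BJ)/def2-SVP in the gas phase, in electronic energy, between the minima at the two ends of the path.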